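`O=[S@@:4]1[CH2:3][C:8](c2ccco2)=[CH:5][CH2:1][O:7]1`

Start with the bonds C3-S4 and C1-O7 in `O=[S@@:4]1[CH2:3][C:8](c2ccco2)=[CH:5][CH2:1][O:7]1>>O=[S:4]=[O:7].c1coc([C:8](=[CH2:3])[CH:5]=[CH2:1])c1`: which have to be broken, and what has to be made in their place? As drawn, from left to right, this step is a retro-hetero-Diels-Alder loss of sulfur dioxide from a sultine to a diene.

Look at the reactant, `O=[S@@:4]1[CH2:3][C:8](c2ccco2)=[CH:5][CH2:1][O:7]1`, and you find a six-membered ring that runs S4, C3, C8, C5, C1, O7 and back to S4. What sits on each of these atoms? S4 carries a further oxygen by a double bond, has a drawn configuration, and is bonded to C3 and O7. C3 is a methylene group between S4 and C8. C8 carries the furan ring, joined through the ring carbon next to the furan oxygen, and has a double bond to C5. C5 bears one hydrogen. C1 is a second methylene group, between C5 and O7.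

What happens to the ring? C3-S4 breaks, C1-O7 breaks, and the ring opens into two molecules. Are any atoms joined that stood apart in the reactant? None are: each remaining change is a change of bond order. C3-C8 rises to a double bond, C5-C1 rises to a double bond, and C8-C5 drops to a single bond. O7-S4 rises to a double bond. At the saddle point the reacting atoms form a ring of six atoms, and its shape is exo.

What do you have at the end? You have sulfur dioxide, `O=[S:4]=[O:7]`, with S4 bearing two double-bonded oxygens, and the diene `[CH2:1]=[CH:5][C:8](=[CH2:3])c1ccco1`, with methylene ends at C3 and C1 and the furan ring on C8.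

Geometries from B3LYP-D3(BJ)/def2-SVP; on them electronic energies in the gas phase, barriers from the reactant at its lowest located minimum. 20.8 kcal/mol at B3LYP-D3(BJ)/def2-SVP, 25.5 kcal/mol at ωB97M-V/def2-TZVP: this step's barrier moves by +4.7 kcal/mol between the two. The class's own record, 96 steps computed alike: a median move of +5.0 kcal/mol, eight of ten from +3.5 kcal/mol to +7.9 kcal/mol: this step lies inside that span. In eight of ten or more of these steps the class's median, added to the barrier at B3LYP-D3(BJ)/def2-SVP, gave the barrier at ωB97M-V/def2-TZVP to within 2.9 kcal/mol: on a next step of the class computed alike allow for that much. On this step itself 20.8 kcal/mol with the median added gives 25.8 kcal/mol, 0.3 kcal/mol from the 25.5 kcal/mol at ωB97M-V/def2-TZVP: within that allowance; taken as it is, the barrier at B3LYP-D3(BJ)/def2-SVP misses that at ωB97M-V/def2-TZVP by 4.7 kcal/mol; this step is one of the 96 steps counted.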